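In `COC[C@H]1C[C@H:7]1[OH:3]>>COC[C@H]1C[C:7]1=[O:3].[H][H]`, the reacting carbon C7 carries a hydroxyl group, O3 with its hydrogen H3, and one hydrogen of its own, H7. A hydrogen-hydrogen bond forms, a carbon-hydrogen bond breaks, a hydrogen-oxygen bond breaks and a carbon-oxygen single bond becomes a double bond: this step and the other members of its class, steps that start from one molecule, taken from two public data sets and computed anew, share this pattern of bonds. In the steps of one class the same bonds change and the same ones share an atom; the members have at most 9 non-hydrogen atoms. The reactant is a cyclopropanol: three carbons in a ring, one of them bearing the hydroxyl group. C7 is bonded to two ring carbons, a methylene and a methine. That methine, the direct neighbour of C7, carries a methoxymethyl group, a methylene linked through an ether oxygen to a methyl group. C7 is drawn as a stereocentre in the reactant. The left side of the reaction holds one molecule and no partner, and H7 and H3 both come from it. H7 stands on carbon and H3 on oxygen, and their two atoms, C7 and O3, are bonded to each other. H7-H3 forms as a new bond, C7-H7 breaks and O3-H3 breaks. C7-O3 rises to a double bond. At the saddle point C7, O3, H3 and H7 make up a ring of four atoms. The right side is a cyclopropanone, with C7 now a carbonyl carbon bearing no hydrogen, beside a free hydrogen molecule. On geometries from B3LYP-D3(BJ)/def2-SVP throughout: electronic energies in the gas phase, with barriers from the minimum at the reactant end of the path. Between B3LYP-D3(BJ)/def2-SVP and ωB97M-V/def2-TZVP this step's barrier moves by +3.1 kcal/mol: from 94.9 kcal/mol to 98.0 kcal/mol. Of its class 106 steps are computed alike: for them that move has a median of +2.6 kcal/mol, and eight of ten lie between +1.9 kcal/mol and +5.4 kcal/mol: this step lies inside that span. Here the allowance outweighs the class's median move, +2.6 kcal/mol; the barrier at ωB97M-V/def2-TZVP of a next step computed alike is estimated by its barrier at B3LYP-D3(BJ)/def2-SVP with the class's median added, give or take 2.8 kcal/mol: in the class itself that held for eight of ten or more of the steps. With nothing added this step's barriers at B3LYP-D3(BJ)/def2-SVP and at ωB97M-V/def2-TZVP lie 3.1 kcal/mol apart; once the median is added the distance is 0.5 kcal/mol (the sum: 97.5 kcal/mol): within the allowance. This step is itself among the 106 steps counted.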